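Start from the drawn structures. The hydrogen member begins as `O=[c:7]1[nH][cH:1][cH:6][nH:5]1`, a five-membered ring in which the carbonyl carbon C7 sits between two nitrogens, and it ends as `[H]/[N:5]=[CH:6]/[CH:1]1N[C:7]1=O`, a three-membered ring with an imine arm. The methyl member, `C[c:1]1[nH][c:7](=O)[nH:5][cH:6]1`, goes to `[H]/[N:5]=[CH:6]/[C:1]1(C)N[C:7]1=O` in the same way. In each case C7-C1 forms and N5-C7 breaks, and the reacting atoms form a ring of four atoms at the transition state. The one change sits on C1 itself, an atom that takes on a new bond: it carries either a hydrogen or a methyl group.

The forecaster reasoned that a methyl group on C1 could help C1 reach for C7 and could steady any positive character on C1. It also expected bond formation at a carbon that ends up quaternary inside a small ring to be the tougher job. The forecaster judged the second effect to outweigh the first, so the hydrogen member should have the lower barrier, and it expected the gap to be small.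

For what follows, energies are given in electronic energy at ωB97M-V/def2-TZVP//B3LYP-D3(BJ)/def2-SVP in the gas phase, unless something else is named, and a barrier is counted from the minimum at the reactant end of the path. On the order of the two barriers, the blind forecast that the hydrogen member would have the lower barrier holds: the barrier in electronic energy above the minimum at the reactant end of the path at ωB97M-V/def2-TZVP//B3LYP-D3(BJ)/def2-SVP in the gas phase for the methyl member, 85.4 kcal/mol, is higher than that for the hydrogen member, 82.7 kcal/mol. As for the size of the difference, the blind forecast of 2.0 kcal/mol for the gap by which the hydrogen member would lie below the other, both barriers taken in electronic energy above the minimum at the reactant end of the path at ωB97M-V/def2-TZVP//B3LYP-D3(BJ)/def2-SVP in the gas phase, came out 0.7 kcal/mol too small, which counts as a hit. Stated from one member to the other, the barrier in electronic energy above the minimum at the reactant end of the path at ωB97M-V/def2-TZVP//B3LYP-D3(BJ)/def2-SVP in the gas phase of the methyl member lies 2.7 kcal/mol above that of the hydrogen member.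

Now the two transition states. A note on terms: bond orders are Wiberg bond orders in the IAO basis and charges are IAO charges, at B3LYP-D3(BJ)/def2-SVP. The substituent stands on C1. The bond to ask about there is C7-C1, set against N5-C7. In the calculation, at the transition state of the hydrogen member, C7-C1 is less advanced than N5-C7, and at the transition state of the methyl member, N5-C7 is further along than C7-C1. As to the place on the path, the transition state is central in both members. The atom that carries the changed group comes next: the charge on C1 at the transition state of the methyl member, -0.08 e, is more positive than that at the transition state of the hydrogen member, -0.27 e. For the remaining descriptors, the two members are about the same in the mean share of their change in bond order that the two forming and breaking bonds have made, the charge on C7, the charge on N5 and the synchronicity, all at the transition state. Where the step ends is the next question: the reaction energy in electronic energy between the minima at the two ends of the path at ωB97M-V/def2-TZVP//B3LYP-D3(BJ)/def2-SVP in the gas phase for the hydrogen member, 54.3 kcal/mol, and that for the methyl member, 54.5 kcal/mol, are about the same. At the level of the geometries themselves, the optimised structures yield a barrier for the hydrogen member of 83.7 kcal/mol in electronic energy above the minimum at the reactant end of the path at B3LYP-D3(BJ)/def2-SVP in the gas phase. The counterpart has a barrier for the methyl member of 85.7 kcal/mol in electronic energy above the minimum at the reactant end of the path at B3LYP-D3(BJ)/def2-SVP in the gas phase.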